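Look at `COc1cccc([C:9](=[O:8])/[CH:2]=[C:5](/C)[O:3][CH:1]=O)c1>>COc1cccc(/[C:9]([O:8][CH:1]=O)=[CH:2]/[C:5](C)=[O:3])c1`: the forecaster thought at once that O8 could attack C1 while C1 was still bonded to O3.

As drawn, from left to right, this step is a 1,5-shift of an acyl group between the two oxygens of an enol ester of a 1,3-dicarbonyl compound.

Before going on, read the drawing with me. C1 is the formyl carbon, bonded to O3, and O3 sits on C5. O8 is the carbonyl oxygen on C9. What has to change? O8-C1 forms and O3-C1 breaks. O8-C9 drops to a single bond and C2-C5 drops to a single bond, while C9-C2 rises to a double bond and C5-O3 rises to a double bond.

How high should the climb be? The forecaster reasoned that the chain kept O8 within reach of C1. The forecaster judged the formyl carbon the most open kind of acyl carbon for that attack. The forecaster expected a barrier under those of acyl groups passing between separate molecules. And what should the transition state look like? The forecaster expected it at the midpoint of the path. The forecaster pictured C1 going tetrahedral between two partial bonds. The forecaster guessed O3-C1 a little shorter than O8-C1 at that point.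

Now you can put all of this beside the calculation. For the energies from here on, unless something else is named, an energy here is an electronic energy at ωB97M-V/def2-TZVP on geometries from B3LYP-D3(BJ)/def2-SVP in the gas phase, and a barrier is counted from the reactant at its lowest located minimum. How do the two ends of the step compare? The calculation has a reaction energy of 0.8 kcal/mol in electronic energy between the separate, relaxed molecules of the two sides at ωB97M-V/def2-TZVP//B3LYP-D3(BJ)/def2-SVP in the gas phase. And what about the climb between them? With the saddle point and the minima on both sides kept as optimised at B3LYP-D3(BJ)/def2-SVP, the barrier in electronic energy above the reactant at its lowest located minimum in the gas phase comes to 11.2 kcal/mol at B3LYP-D3(BJ)/def2-SVP, 10.6 kcal/mol at B3LYP-D3(BJ)/def2-TZVP, 10.2 kcal/mol at PBE0-D3(BJ)/def2-SVP, 13.2 kcal/mol at ωB97X-D/def2-SVP and 12.3 kcal/mol at ωB97M-V/def2-TZVP. The blind forecast of 25.0 kcal/mol for the barrier in electronic energy above the reactant at its lowest located minimum at ωB97M-V/def2-TZVP//B3LYP-D3(BJ)/def2-SVP in the gas phase lies 12.7 kcal/mol over the calculated value.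

What kind of point sits at the top? The optimised saddle point carries a single imaginary frequency of 335i cm-1. And the path itself? The path runs in one stage.

Now to the two bonds at C1. For the new bond, compare O8-C1 at 1.37 Å at the product end of the path with O8-C1 at 1.67 Å at the transition state. The forecast of 1.88 Å for O8-C1 is 0.21 Å longer than the calculated value. For the bond that goes, compare O3-C1 at 1.37 Å at the reactant end of the path with O3-C1 at 1.68 Å at the transition state. The forecast of 1.82 Å for O3-C1 is 0.14 Å longer than the calculated value and counts as a hit. Side by side, O8-C1 at the transition state, 1.67 Å, and O3-C1, 1.68 Å, are about the same.

Lengths are one measure, and electrons give you another. For what comes next, by bond order is meant the Wiberg bond order in the IAO basis, by charge the IAO charge, at B3LYP-D3(BJ)/def2-SVP. The saddle point has O8-C1 with a bond order of 0.54 at the transition state and O3-C1 with a bond order of 0.53. What do the two oxygens carry? For O8, set -0.43 e on O8 at the reactant end of the path beside -0.37 e on O8 at the transition state. For O3, set -0.32 e on O3 at the reactant end of the path beside -0.37 e on O3 at the transition state.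

How far has each bond come on its way? O8-C1 has covered 53% of the way to its product bond order, and O3-C1 has covered 49% of the way to its product bond order. The motion over the top gives a further view: O8-C1 makes up 47% of the stretching of the two forming and breaking bonds in the imaginary mode, and O3-C1 makes up 53% of the stretching of the two forming and breaking bonds in the imaginary mode. One figure for the balance of the two bonds is a synchronicity of 0.95 at the transition state. On average the two forming and breaking bonds stand at 51% of their change in bond order at the transition state. The blind forecast that the transition state would be central holds: the saddle point is central.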